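What sits on the reacting atoms? The reaction as drawn answers that: `CC[C:9](C)=[N+:1]=[N-:4].COCC[C:8]#[CH:2]>>CC[C@@:9]1(C)[N:1]=[N:4][CH:2]=[C:8]1CCOC`. C9 carries a methyl and an ethyl group and is joined to N1, which is joined to the terminal N4. C8 carries a methoxyethyl chain, and C2 carries one hydrogen. The step drawn here, read from left to right, is a 1,3-dipolar cycloaddition of a diazo compound to an alkyne. What must change? The new bonds are C9-C8 and N4-C2, while C9-N1 drops to a single bond and C2-C8 drops from a triple to a double bond. The product holds a five-membered ring.

How high should the climb be? The forecaster reasoned that the two alkyl groups on C9 would make the diazo compound a strong nucleophilic partner. It argued that an alkyne lacking an electron-withdrawing group would offer only a moderate electronic match. The forecaster thought that an alkyne would also pay more distortion than an alkene. The forecaster concluded that the barrier would stand above that of a diazo compound adding to an activated alkene. The forecaster expected the exchange of two pi bonds for two new sigma bonds to release energy, and it thought the quaternary C9 would give part of that back.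

A number needs its terms agreed: unless something else is named, an energy here is an electronic energy at ωB97M-V/def2-TZVP on geometries from B3LYP-D3(BJ)/def2-SVP in the gas phase and a barrier is counted from the separated molecules. On those terms the step faces a barrier that comes to 14.3 kcal/mol above the separated molecules, in electronic energy at ωB97M-V/def2-TZVP//B3LYP-D3(BJ)/def2-SVP in the gas phase. The blind forecast of 22.0 kcal/mol for the barrier in electronic energy above the separated molecules at ωB97M-V/def2-TZVP//B3LYP-D3(BJ)/def2-SVP in the gas phase was 7.7 kcal/mol too high.

Is that the whole answer? Zero-point energy is the vibrational energy that a molecule keeps even at absolute zero. With that term included, the step faces a barrier that comes to 15.8 kcal/mol above the separated molecules, in electronic energy with zero-point energy at ωB97M-V/def2-TZVP//B3LYP-D3(BJ)/def2-SVP in the gas phase. What does enthalpy say? The step shows a barrier that comes to 15.0 kcal/mol above the separated molecules, in enthalpy at ωB97M-V/def2-TZVP//B3LYP-D3(BJ)/def2-SVP in the gas phase. And free energy? The calculation arrives at a barrier that comes to 29.7 kcal/mol above the separated molecules, in free energy (harmonic, 1 atm) at ωB97M-V/def2-TZVP//B3LYP-D3(BJ)/def2-SVP in the gas phase. Does the handling of the low modes matter? The answer here is a barrier that comes to 29.9 kcal/mol above the separated molecules, in free energy (low modes after Grimme, 1 atm) at ωB97M-V/def2-TZVP//B3LYP-D3(BJ)/def2-SVP in the gas phase. The standard state remains to be named, and one choice yields a barrier that comes to 27.8 kcal/mol above the separated molecules, in free energy (harmonic, 1 M) at ωB97M-V/def2-TZVP//B3LYP-D3(BJ)/def2-SVP in the gas phase. That choice, with the low modes treated apart, yields a barrier that comes to 28.0 kcal/mol above the separated molecules, in free energy (low modes after Grimme, 1 M) at ωB97M-V/def2-TZVP//B3LYP-D3(BJ)/def2-SVP in the gas phase.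

Does the answer hang on the method? The geometries stay put while the method changes. With the saddle point and the minima on both sides kept as optimised at B3LYP-D3(BJ)/def2-SVP, the barrier in electronic energy above the separated molecules in the gas phase comes to 9.9 kcal/mol at B3LYP-D3(BJ)/def2-SVP, 13.6 kcal/mol at M06-2X/6-311+G(d,p), 13.9 kcal/mol at ωB97X-D/6-311+G(d,p), 16.1 kcal/mol at ωB97X-D/def2-TZVP and 14.3 kcal/mol at ωB97M-V/def2-TZVP. How far do three of these stand from the method that made the geometries? Set against B3LYP-D3(BJ)/def2-SVP, M06-2X/6-311+G(d,p)//B3LYP-D3(BJ)/def2-SVP raises the barrier, counted from the separated molecules, by 3.7 kcal/mol; both barriers are in electronic energy in the gas phase. Set against B3LYP-D3(BJ)/def2-SVP, ωB97X-D/6-311+G(d,p)//B3LYP-D3(BJ)/def2-SVP raises the barrier, counted from the separated molecules, by 4.0 kcal/mol; both barriers are in electronic energy in the gas phase. Set against B3LYP-D3(BJ)/def2-SVP, ωB97X-D/def2-TZVP//B3LYP-D3(BJ)/def2-SVP raises the barrier, counted from the separated molecules, by 6.2 kcal/mol; both barriers are in electronic energy in the gas phase.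

What of a surrounding medium? The barrier, counted from the separated molecules, rises by 1.1 kcal/mol on the way from the gas phase into a conductor-like polarizable continuum model of toluene, at B3LYP-D3(BJ)/def2-SVP, in electronic energy. Next, the barrier, counted from the separated molecules, rises by 1.6 kcal/mol on the way from the gas phase into the SMD (solvation model based on density) continuum model of toluene, at B3LYP-D3(BJ)/def2-SVP, in electronic energy. A polar medium comes last. The barrier, counted from the separated molecules, rises by 1.9 kcal/mol on the way from the gas phase into a conductor-like polarizable continuum model of acetonitrile, at B3LYP-D3(BJ)/def2-SVP, in electronic energy. Likewise, the barrier, counted from the separated molecules, rises by 1.9 kcal/mol on the way from the gas phase into the SMD (solvation model based on density) continuum model of acetonitrile, at B3LYP-D3(BJ)/def2-SVP, in electronic energy.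

Where does the step lead? The path shows a -56.1 kcal/mol reaction energy between the minima at the two ends of the path, in electronic energy at ωB97M-V/def2-TZVP//B3LYP-D3(BJ)/def2-SVP in the gas phase. It also shows a -50.7 kcal/mol reaction energy between the minima at the two ends of the path, in electronic energy at B3LYP-D3(BJ)/def2-SVP in the gas phase. The step carries a -59.6 kcal/mol reaction energy between the separate, relaxed molecules of the two sides, in electronic energy at ωB97M-V/def2-TZVP//B3LYP-D3(BJ)/def2-SVP in the gas phase. The blind forecast of -40.0 kcal/mol for the reaction energy in electronic energy between the separate, relaxed molecules of the two sides at ωB97M-V/def2-TZVP//B3LYP-D3(BJ)/def2-SVP in the gas phase was 19.6 kcal/mol too high.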